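`N(Cc1cc(C(F)(F)F)cc(c1)C(F)(F)F)([C:8]([N:3]1[C@@H:2]([c:10]2c(cc(cc2)F)C)[CH2:1][C@H:6]([CH2:9][CH2:4]1)[N:5](C)C)=[O:7])C`

The part that moves is the ring C2-C1-C6-C9-C4-N3 in `N(Cc1cc(C(F)(F)F)cc(c1)C(F)(F)F)([C:8]([N:3]1[C@@H:2]([c:10]2c(cc(cc2)F)C)[CH2:1][C@H:6]([CH2:9][CH2:4]1)[N:5](C)C)=[O:7])C`. What happens here is a piperidine ring leaving its chair. Going round it, C1 sits between C2 and C6, while C9 and C4 run from C6 back to N3. C2 carries an aryl ring through C10, with a fluorine and a methyl on that ring. C6 carries the dimethylamino nitrogen N5, and N3 carries the urea carbon C8, whose oxygen is O7. The far urea nitrogen holds a methyl and a benzyl arm with two trifluoromethyl groups. OrbMol v2 (a neural network potential) produced both geometries and energies. C10 on C2 is equatorial, N5 on C6 is equatorial and C8 on N3 is equatorial in the starting chair. Next comes the blind forecast, made from the drawing and the motion alone.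

The forecaster read N3, with the urea carbonyl on it, as almost flat and began from the usual values for a plain saturated ring of this kind. This chair did not look relaxed to the forecaster: with C8 in the plane of N3 and C10 equatorial on C2, the aryl group was pressed against the urea unit, which raised the starting energy and pointed to a barrier and an end point below the plain values. In the twist-boat, the forecaster reasoned, the torsion about C2-N3 changed and C10 could swing toward a pseudo-axial position away from the urea, and the ortho methyl made that relief a little larger because the ring at C10 could not turn freely. N5 on C6 was judged remote from the crowding, its dimethylamino group staying roughly pseudo-equatorial at little cost. The bis(trifluoromethyl)benzyl arm was thought to fold toward the fluoroaryl ring in both forms, so its dispersion contact largely cancelled. The flattened nitrogen, the forecaster added, also lowered the torsional cost of the pass. On these grounds the forecaster settled on a barrier under the plain value and an end point above the start.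

Now the calculation. From the chair the ring goes over to a twist-boat. The ring's puckering amplitude is 0.58 Å in the chair, 0.59 Å at the top of the barrier and 0.75 Å in the twist-boat. Barriers start from the starting form, in gas-phase electronic energy, unless said otherwise. The path gives a climb of 7.2 kcal/mol in electronic energy to the saddle point and a barrier of 7.4 kcal/mol in free energy at 298 K, low modes after Grimme. The path began from a single starting conformer. The tilt about N3-C8, counted from flat, is about 15° at the top of the barrier. The twist-boat faces a barrier of 4.6 kcal/mol in electronic energy for the way back. Counted from the start, the final form is 2.6 kcal/mol higher in electronic energy. In free energy at 298 K, the end minus the start is 2.7 kcal/mol. The potential imitates ωB97M-V in def2-TZVPD. The forecast of 8.5 kcal/mol for the barrier in electronic energy came out 1.3 kcal/mol too high. On the end minus the start in electronic energy the forecaster said 3.2 kcal/mol, which is 0.6 kcal/mol too high. This is the first leg of a ring inversion; the way on to the other chair was not computed.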